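In `CC(=O)O[C:8]([CH-:2][N+:1]#[C:9]C)=[C:6](C)[CH3:4]>>CC(=O)O/[C:8](=[CH:2]/[N:1]=[CH:9]/C)[C:6](C)=[CH2:4]`, one bond has to be made, H4-C9, and one has to be broken, H4-C4. The step drawn here, read from left to right, is a [1,6] shift of hydrogen from a methyl group, cis to the dipole on the far carbon of the vinyl group, to the nitrile carbon of a C-vinyl nitrile ylide, giving a 2-azatriene. The molecule on the left is an open chain with formal charges on two neighbouring atoms: C2, which bears one hydrogen, carries the negative charge, and N1 carries the positive charge. N1 is joined to C9 by a triple bond, and C9 bears a methyl group. On its other side C2 is bonded to C8, which carries an acetoxy group through oxygen and stands in a double bond to C6. C6 bears two methyl groups; C4 is the carbon of one of them, and H4 is one of its three hydrogens. The molecule on the right is an open chain with no formal charges. H4 has passed from C4 to C9, which now bears a hydrogen and a methyl group and stands in a double bond to N1. C4-C6 rises to a double bond, which leaves a methylene end at C4. C6-C8 drops to a single bond, and C8-C2 rises to a double bond. Counted from C9, N1 is the second atom of a chain of six, and the chain ends at C4. All energies are electronic energies in the gas phase; a reaction energy is the difference between the reactant and the product, each at its lowest located minimum; both levels are run on one set of geometries, from B3LYP-D3(BJ)/def2-SVP. At B3LYP-D3(BJ)/def2-SVP this step's reaction energy is -21.5 kcal/mol; at ωB97M-V/def2-TZVP it is -25.5 kcal/mol, a shift of -4.0 kcal/mol. For this class (166 counted steps), the median shift is -4.0 kcal/mol, with eight of ten between -5.5 kcal/mol and -2.6 kcal/mol; this step, one of those counted, lies inside that span. On a further step of the class, its reaction energy at B3LYP-D3(BJ)/def2-SVP less 4.0 kcal/mol stands for the one at ωB97M-V/def2-TZVP, usually to within 1.5 kcal/mol (how far that span reaches from its median); such a margin covers the move from one level to the other and says nothing of the error left at the second. Worked on this step, -21.5 kcal/mol less 4.0 kcal/mol makes -25.5 kcal/mol: the value at ωB97M-V/def2-TZVP, to the tenth; the rule aside, 4.0 kcal/mol separates the value at B3LYP-D3(BJ)/def2-SVP from the value at ωB97M-V/def2-TZVP.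

How often such an estimate holds was counted on some computed cases of the class; for further cases it may hold less often.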